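`COC(=O)[C:4](C#N)=[N+:2]=[N-:1].C[CH:9]=[CH2:3]`

The diazo carbon C4 carries a methyl ester group and a cyano group beside its nitrogen chain, and on the alkene one methyl group stands on C9, while its partner C3 is a methylene end: `COC(=O)[C:4](C#N)=[N+:2]=[N-:1].C[CH:9]=[CH2:3]>>COC(=O)[C@@:4]1(C#N)[N:2]=[N:1][C@@H:9](C)[CH2:3]1`. The step drawn here, read from left to right, is a 1,3-dipolar cycloaddition of a diazo compound to an alkene.

In the diazo compound `COC(=O)[C:4](C#N)=[N+:2]=[N-:1]`, C4 bears no hydrogen; it is bonded to the ester carbon, to the cyano carbon and, by a double bond, to N2. N2 carries the formal positive charge and is joined by a further double bond to the terminal nitrogen N1, which carries the formal negative charge. In the alkene `[CH2:3]=[CH:9]C`, C3 and C9 are joined by the double bond, and C9 bears one hydrogen beside its methyl group.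

Two bonds form in this step, C4-C3 and N1-C9: the diazo carbon joins the methylene end of the alkene, and the terminal nitrogen joins the carbon that bears the methyl group. C4-N2 drops to a single bond, and C3-C9 drops to a single bond. N2-N1 is drawn as a double bond on both sides of the arrow. At the saddle point the reacting atoms C4, N2, N1, C9 and C3 form a ring of five atoms.

The product `COC(=O)[C@:4]1(C#N)[CH2:3][C@H:9](C)[N:1]=[N:2]1` holds a new five-membered ring and carries no formal charges. In it C4 bears the ester group, the cyano group, N2 and C3, and C9 bears the methyl group, a hydrogen, N1 and C3; both are stereocentres as drawn.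

Gas phase, electronic energies, barriers from the separated molecules; the geometries come from B3LYP-D3(BJ)/def2-SVP. The barrier of this step: 15.1 kcal/mol at B3LYP-D3(BJ)/def2-SVP; 18.3 kcal/mol at B3LYP-D3(BJ)/def2-TZVP; the move, +3.2 kcal/mol. Its class, 633 steps computed alike, has a median of +2.9 kcal/mol for that change, with eight of ten from +2.1 kcal/mol to +4.3 kcal/mol: this step lies inside that span. A next step of this class computed alike: its barrier at B3LYP-D3(BJ)/def2-SVP plus the class's median, give or take 1.4 kcal/mol, is what to expect at B3LYP-D3(BJ)/def2-TZVP: it held in eight of ten or more of these steps. For this step too the sum came within the allowance: 18.0 kcal/mol, 0.3 kcal/mol from its barrier at B3LYP-D3(BJ)/def2-TZVP.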